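A: Here is the step as drawn: `C[C:6](=[CH2:5])[NH:7][C:4](C)(C)[CH3:9]>>C/[C:6]([CH2:5][CH3:9])=[NH+:7]/[C-:4](C)C`. The forecaster thought at once of a methyl migration. The methyl carbon C9 leaves the quaternary carbon C4 of the tert-butyl group and ends on the terminal alkene carbon C5.

B: Read the skeleton for me.

A: C4 is bonded to N7, N7 to C6, and C6 to C5. C4-C9 breaks and C9-C5 forms. In the drawn product N7 carries a formal positive charge and C4 a formal negative one.

B: What did the forecaster make of that product?

A: The forecaster reasoned that a carbanion on C4 with no stabilising group beside a positively charged nitrogen would be very high in energy. It reasoned that the step should therefore cost a great deal of energy overall. From that cost it expected a late transition state, one that would look like the charged product.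

B: And the methyl group itself?

A: The forecaster judged methyl to be a poor migrating group, since it could not spread its bonding over a planar pi system. It expected both partial bonds to be long at the saddle point. It guessed that the forming bond to C5 would be the shorter one and that the breaking bond to C4 would be stretched further.

B: The barrier?

A: The forecaster expected a barrier beyond anything that heat could supply.

B: Then to the calculation. Begin with geometry. Where does the breaking bond start?

A: The optimised reactant has C4-C9 at 1.54 Å at the reactant end of the path. At the saddle point the calculation finds C4-C9 at 2.35 Å at the transition state. The forecast of 2.30 Å for C4-C9 is 0.05 Å shorter than the calculated value and counts as a hit.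

B: And the new bond?

A: Its value there is C9-C5 at 2.16 Å, and it ends as C9-C5 at 1.54 Å at the product end of the path. On this distance, the blind forecast of 2.10 Å for C9-C5 at the transition state is 0.06 Å shorter than the calculated value and counts as a hit.

B: Lengths are one measure. What do the bond orders say? State the convention.

A: Throughout, bond orders are Wiberg bond orders in the IAO basis and charges are IAO charges, at B3LYP-D3(BJ)/def2-SVP. The migrating carbon is held by C9-C5 with a bond order of 0.49 at the transition state and C4-C9 with a bond order of 0.41.

B: What of the bonds of the skeleton that only change order?

A: C6-C5 goes from double to single and C6-N7 from single to double, while C4-N7 is drawn single on both sides and changes only in its computed order. The computed values at the transition state include C4-N7 with a bond order of 1.22 and C6-C5 with a bond order of 1.43.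

B: Does charge move onto C4 on the way?

A: The reactant has C4 with a charge of 0.16 e at the reactant end of the path, and the saddle point has C4 with a charge of 0.06 e at the transition state. For the methyl carbon the pair is C9 with a charge of -0.39 e at the reactant end of the path and C9 with a charge of -0.46 e at the transition state.

B: How far along is the whole event?

A: As a measure of progress, the two forming and breaking bonds have made 54% of their change in bond order on average. The changes go with a synchronicity of 0.89 at the transition state, and the path has a single stage. As to where the saddle point lies, the blind forecast that the transition state would be late does not hold: the saddle point is central.

B: Now the energies. Convention, please.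

A: In what comes next, unless something else is named, an energy here is an electronic energy at ωB97M-V/def2-TZVP on geometries from B3LYP-D3(BJ)/def2-SVP in the gas phase, and a barrier is counted from the minimum at the reactant end of the path. The two ends are separated by a reaction energy of 38.9 kcal/mol in electronic energy between the minima at the two ends of the path at ωB97M-V/def2-TZVP//B3LYP-D3(BJ)/def2-SVP in the gas phase.

B: And the height of the climb?

A: The migration has an 82.6 kcal/mol barrier in electronic energy above the minimum at the reactant end of the path at ωB97M-V/def2-TZVP//B3LYP-D3(BJ)/def2-SVP in the gas phase. For this number, the blind forecast of 78.0 kcal/mol for the barrier in electronic energy above the minimum at the reactant end of the path at ωB97M-V/def2-TZVP//B3LYP-D3(BJ)/def2-SVP in the gas phase lies 4.6 kcal/mol under the calculated value.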